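A: The one bond to make in `CO[C:7](=[O:5])[N-:1][N+:3]#[C:6]c1ccc(Cl)cc1>>CO[c:7]1[o:5][c:6](-c2ccc(Cl)cc2)[n:3][n:1]1` is C6-O5, and the list of bonds to break is empty. The step drawn here, read from left to right, is a ring closure of an N-acyl nitrile imine to a 1,3,4-oxadiazole. The ring closes through the carbonyl oxygen of the alkoxycarbonyl group on nitrogen, not through that group's alkoxy oxygen.

B: Take the left side atom by atom.

A: C6 carries the chlorophenyl ring, with the chlorine para to C6, and stands at the end of a triple bond to N3. N3 bears the positive formal charge and N1 the negative one. N1 is joined to C7. C7 holds the methoxy group and, as its carbonyl oxygen, O5.

B: The chain runs O5, C7, N1, N3, C6, and its two ends are the atoms of the new bond. O5 has one neighbour on the left and two on the right. C6 has two neighbours on the left and three on the right.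

A: The product carries a five-membered ring with its two nitrogens side by side. Its members are C7, O5, C6, N3 and N1. The formal charges of the left side are absent on the right. As drawn, C7-O5 drops to a single bond and N1-C7 rises to a double bond. C6-N3 is triple on the left and double on the right.

B: Those are the drawings. Now for the numbers along the path.

A: What follows is electronic energy at B3LYP-D3(BJ)/def2-SVP in the gas phase, with each barrier counted from the minimum at the reactant end of the path, wherever nothing else is named. By bond order is meant the Wiberg bond order in the IAO basis. The path has a single stage.

B: Where does the transition state lie?

A: The transition state lies at 33% of the stretch of the path in which the bonds change.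

B: How far has the bond change come there?

A: Judged by how far the bond change has come at the transition state, 19% (under 40% early, over 60% late), the transition state is early; the per cent of the stretch says where it lies on the way, which is another measure.

B: Look at C6-O5 there. What length and energy does the calculation find at that point?

A: 33% into the stretch of the path in which the bonds change, the electronic energy at B3LYP-D3(BJ)/def2-SVP in the gas phase stands at 9.0 kcal/mol above the minimum at the reactant end of the path; C6-O5 is 2.23 Å long (bond order 0.23).

B: How high is the barrier?

A: The calculation gives a barrier that comes to 9.0 kcal/mol in electronic energy above the minimum at the reactant end of the path at B3LYP-D3(BJ)/def2-SVP in the gas phase. Beside it stands a barrier that comes to 7.1 kcal/mol in electronic energy above the minimum at the reactant end of the path at ωB97M-V/def2-TZVP//B3LYP-D3(BJ)/def2-SVP in the gas phase.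

B: At what point does C6-O5 reach the midpoint of its change?

A: C6-O5 reaches half of its change at 61% of the stretch of the path in which the bonds change.

B: And what are the length and bond order of C6-O5 towards the close of the stretch?

A: 98% into the stretch of the path in which the bonds change, the electronic energy at B3LYP-D3(BJ)/def2-SVP in the gas phase stands at 16.5 kcal/mol below the minimum at the reactant end of the path; C6-O5 is 1.46 Å long (bond order 0.97). The path goes on beyond the point at 98% of that stretch: the energy there is still 8.3 kcal/mol above the minimum at the product end of the path. The reaction as a whole has a reaction energy that comes to -24.8 kcal/mol in electronic energy between the minima at the two ends of the path at B3LYP-D3(BJ)/def2-SVP in the gas phase. On the same geometries the more reliable ωB97M-V/def2-TZVP gives this step a reaction energy of -33.9 kcal/mol.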